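`Br[c:9]1[cH:2][cH:7]o[cH:6]1.COC(=O)[C:3](Br)=[CH2:8]`

At the saddle point the reacting atoms form a ring of six atoms: C7, C2, C9 and C6 of the furan `Brc1ccoc1`, and C3 and C8 of the acrylate `C=C(Br)C(=O)OC`. The labelled reaction is `Br[c:9]1[cH:2][cH:7]o[cH:6]1.COC(=O)[C:3](Br)=[CH2:8]>>COC(=O)[C@@:3]1(Br)[C@H:6]2O[C@H:7]([CH:2]=[C:9]2Br)[CH2:8]1`. In the furan, C9 carries a bromine, and C7 and C6 are the two carbons next to the ring oxygen. In the acrylate, C3 carries a bromine and the methyl ester group, and C8 is the methylene end. Two bonds form: C7-C8 is a new bond and C6-C3 is a new bond. Inside the furan, C7-C2 drops to a single bond and C9-C6 drops to a single bond, while C2-C9 rises to a double bond. In the acrylate, C8-C3 drops to a single bond. The product `COC(=O)[C@:3]1(Br)[CH2:8][C@H:7]2[CH:2]=[C:9](Br)[C@@H:6]1O2` is a bicycle in which the oxygen bridges C6 and C7, and C3 has become a carbon with four different neighbours. The saddle point located for this step is the exo one, with the ester carbonyl group s-cis to the reacting C8-C3 double bond.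

The saddle point and the minima on both sides were optimised at B3LYP-D3(BJ)/def2-SVP in the gas phase. Every other level enters as a single point on those structures. How much does the barrier of this one step depend on the level that evaluates it? In which direction does each change of level act? As to the convention, what follows is electronic energy at B3LYP-D3(BJ)/def2-SVP in the gas phase wherever nothing else is named, with each barrier counted from the separated molecules.

The shifts come first, with the levels taken by name. With the same hybrid and a Pople basis, set against B3LYP-D3(BJ)/def2-SVP, B3LYP/6-31G(d)//B3LYP-D3(BJ)/def2-SVP raises the barrier, counted from the separated molecules, by 10.1 kcal/mol, both in electronic energy in the gas phase (this shift includes the effect of dropping the dispersion correction). Next in the series, set against B3LYP-D3(BJ)/def2-SVP, B3LYP/def2-SVP//B3LYP-D3(BJ)/def2-SVP raises the barrier, counted from the separated molecules, by 10.5 kcal/mol, both in electronic energy in the gas phase. For the third level, set against B3LYP-D3(BJ)/def2-SVP, PBE0-D3(BJ)/def2-SVP//B3LYP-D3(BJ)/def2-SVP lowers the barrier, counted from the separated molecules, by 3.3 kcal/mol, both in electronic energy in the gas phase. For the fourth, set against B3LYP-D3(BJ)/def2-SVP, ωB97X-D/def2-TZVP//B3LYP-D3(BJ)/def2-SVP raises the barrier, counted from the separated molecules, by 7.0 kcal/mol, both in electronic energy in the gas phase.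

The barriers themselves are taken in the same order. The geometry's own level yields a 13.9 kcal/mol barrier in electronic energy above the separated molecules at B3LYP-D3(BJ)/def2-SVP in the gas phase. The single points then supply a 24.0 kcal/mol barrier in electronic energy above the separated molecules at B3LYP/6-31G(d)//B3LYP-D3(BJ)/def2-SVP in the gas phase and a 24.4 kcal/mol barrier in electronic energy above the separated molecules at B3LYP/def2-SVP//B3LYP-D3(BJ)/def2-SVP in the gas phase. The third of the single points has a 10.6 kcal/mol barrier in electronic energy above the separated molecules at PBE0-D3(BJ)/def2-SVP//B3LYP-D3(BJ)/def2-SVP in the gas phase. The fourth comes out as a 20.9 kcal/mol barrier in electronic energy above the separated molecules at ωB97X-D/def2-TZVP//B3LYP-D3(BJ)/def2-SVP in the gas phase.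

What do the same levels say about the energy of the bicycle against the two separate molecules? The calculation finds a reaction energy of -13.4 kcal/mol in electronic energy between the separate, relaxed molecules of the two sides at B3LYP-D3(BJ)/def2-SVP in the gas phase. The two following levels have a reaction energy of -4.8 kcal/mol in electronic energy between the separate, relaxed molecules of the two sides at B3LYP/6-31G(d)//B3LYP-D3(BJ)/def2-SVP in the gas phase and a reaction energy of -3.1 kcal/mol in electronic energy between the separate, relaxed molecules of the two sides at B3LYP/def2-SVP//B3LYP-D3(BJ)/def2-SVP in the gas phase. The remaining two single points return a reaction energy of -21.7 kcal/mol in electronic energy between the separate, relaxed molecules of the two sides at PBE0-D3(BJ)/def2-SVP//B3LYP-D3(BJ)/def2-SVP in the gas phase and a reaction energy of -13.1 kcal/mol in electronic energy between the separate, relaxed molecules of the two sides at ωB97X-D/def2-TZVP//B3LYP-D3(BJ)/def2-SVP in the gas phase.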